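The bonds that have to change can all be read off the labels in `COc1ccccc1[C:2]1=[C:5](C(F)(F)F)[CH2:6][O:9][C:8](=O)[CH2:7]1>>COc1ccccc1[C:2]([C:5](C(F)(F)F)=[CH2:6])=[CH2:7].O=[C:8]=[O:9]`. C7-C8 and C6-O9 have to break, and no new connection between atoms is needed. The six-membered ring as drawn runs C2, C5, C6, O9, C8, C7, with the methoxyphenyl ring on C2 and the trifluoromethyl group on C5. C7-C2 rises to a double bond and C5-C6 rises to a double bond, while C2-C5 drops to a single bond. O9-C8 rises to a double bond, and that carbon leaves with both its oxygens as `O=C=O`. The two ring methylene carbons, C6 and C7, end up as the terminal methylene ends of `C=C(C(=C)C(F)(F)F)c1ccccc1OC`.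

The step drawn here, read from left to right, is a retro-hetero-Diels-Alder loss of carbon dioxide from a 3,6-dihydro-2-pyranone to a diene.

The saddle point and the minima on both sides were optimised at B3LYP-D3(BJ)/def2-SVP, and every other level here is a single point on those geometries. So the open questions are plain ones. How high is the barrier at each level? What does each level give for the reaction energy? And how large is the shift from the optimising level to each of the others?

For all of this, the level is B3LYP-D3(BJ)/def2-SVP in the gas phase and the energies are given in electronic energy, unless something else is named; a barrier is counted from the reactant at its lowest located minimum. For breaking C7-C8 and C6-O9, the calculation gives a barrier in electronic energy above the reactant at its lowest located minimum at B3LYP-D3(BJ)/def2-SVP in the gas phase that comes to 38.2 kcal/mol. The first single point brings a barrier in electronic energy above the reactant at its lowest located minimum at M06-2X/6-311+G(d,p)//B3LYP-D3(BJ)/def2-SVP in the gas phase that comes to 44.9 kcal/mol. The second one brings a barrier in electronic energy above the reactant at its lowest located minimum at ωB97X-D/def2-SVP//B3LYP-D3(BJ)/def2-SVP in the gas phase that comes to 46.6 kcal/mol.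

Now the two sides of the reaction, with the diene and carbon dioxide apart from each other. Starting again from the optimising level, the calculation arrives at a reaction energy in electronic energy between the separate, relaxed molecules of the two sides at B3LYP-D3(BJ)/def2-SVP in the gas phase that comes to 4.4 kcal/mol. Next comes a reaction energy in electronic energy between the separate, relaxed molecules of the two sides at M06-2X/6-311+G(d,p)//B3LYP-D3(BJ)/def2-SVP in the gas phase that comes to 2.3 kcal/mol. Then there is a reaction energy in electronic energy between the separate, relaxed molecules of the two sides at ωB97X-D/def2-SVP//B3LYP-D3(BJ)/def2-SVP in the gas phase that comes to 7.7 kcal/mol.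

Back to the saddle point, for the shifts, in the same order of levels. Going from B3LYP-D3(BJ)/def2-SVP to M06-2X/6-311+G(d,p)//B3LYP-D3(BJ)/def2-SVP, in electronic energy in the gas phase, raises the barrier, counted from the reactant at its lowest located minimum, by 6.6 kcal/mol. For the remaining single point, going from B3LYP-D3(BJ)/def2-SVP to ωB97X-D/def2-SVP//B3LYP-D3(BJ)/def2-SVP, in electronic energy in the gas phase, raises the barrier, counted from the reactant at its lowest located minimum, by 8.4 kcal/mol.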